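The forecaster pictured a two-handed shuttle on its first look at these structures: `C1C[NH+:4](CC1)[C@]([C@H](SC)Cc1ccc2oc(Cc3c(C)oc(-c4ccccc4)n3)cc2c1)([O-:10])OCC(F)(F)F.[nH:1]1cccc[c:9]1=[O:5]>>n1c(Cc2oc3c(cc(C[C@@H](SC)[C@]([N:4]4CCCC4)(OCC(F)(F)F)[OH:10])cc3)c2)c(oc1-c1ccccc1)C.[n:1]1[c:9]([OH:5])cccc1`.

The step is a proton relay by way of 2-pyridone that turns a zwitterionic tetrahedral adduct into the neutral one.

What do the drawn structures show? In the substrate one carbon carries the trifluoroethoxy group, the negatively charged O10 and the ring nitrogen N4, which bears H4 and a positive charge. In the pyridone the ring nitrogen N1 bears H1, and O5 is the carbonyl oxygen on C9. As drawn, O10-H1 and H4-O5 form, while N4-H4 and N1-H1 break.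

What barrier should such a step have? The forecaster reasoned that in the gas phase the charged adduct would have only its internal attraction and its weak contacts to the pyridone to stabilize it. It expected a high-lying, shallow minimum. The forecaster argued that removing both charges should release a great deal of energy, and that the cost of the hydroxy tautomer should be small beside that; it mistook this tautomer for the less favoured one, though in the gas phase the free hydroxy form is slightly the more stable. The forecaster thought the cyclic arrangement well suited to transfer, with short contacts in place and little reorganization needed. It concluded that both light protons should move with ease.

How should the transition state look? The forecaster judged the step to be strongly downhill and expected an early transition state for that reason. It thought O10 would remain the strongest base present and expected it to pull hard on H1. It expected H1 to be only moderately stretched from N1. H1 should stand somewhat closer to N1 than to O10. The forecaster pictured the two distances as similar, close to a shared proton.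

What is the barrier, then? OrbMol v2 (a neural network potential) gave both geometries and energies. Barriers start from the minimum on the reactant side, in gas-phase electronic energy; at the reactant end the molecules lie together as a single complex. For this step the calculation gives a barrier that comes to 5.9 kcal/mol. The blind guess of 2.5 kcal/mol for the barrier lies 3.4 kcal/mol under the calculated value. The barrier starts from one conformer and arrangement of the partners, and a lower one may exist.

What of the products against the reactants? Here the calculation reports a 0.3 kcal/mol reaction energy from the first minimum to the last, with the products still together as one complex. At this level, and between these two minima, the guess of a strongly downhill step does not hold.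

How far has each bond changed at the saddle point? The bond orders are Wiberg's, taken from GFN2-xTB. For the proton H4 the optimised structure has an N4-H4 bond order of 0.64 at the saddle and an H4-O5 bond order of 0.25. For the proton H1 it has an N1-H1 bond order of 0.36 and an O10-H1 bond order of 0.50. In the pyridone ring the same structure has an O5-C9 bond order of 1.36.

Where does H4 stand? In the reactant H4 sits on N4, with N4-H4 at 1.05 Å at the path's start. The saddle point has N4-H4 measuring 1.12 Å in the transition structure and H4-O5 at 1.41 Å at the transition state. In the product the computed structure has H4-O5 measuring 1.01 Å in the path's last minimum.

One proton remains, H1. The reactant has N1-H1 of length 1.04 Å at the start of the path. The saddle point has N1-H1 at 1.35 Å at the saddle. The forecast of 1.20 Å for N1-H1 is 0.15 Å shorter than the calculated value.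

On the oxygen side, the product has O10-H1 of length 1.00 Å at the path's product end. The saddle point has an O10-H1 separation of 1.15 Å at the saddle point. The guess of 1.33 Å for O10-H1 is 0.18 Å longer than the calculated value. The potential aims to copy ωB97M-V with def2-TZVPD. A fit to DFT on related steps lowered the energy of the saddle point by three tenths of a kcal/mol. Electronic energies include no zero-point energy, while a hydrogen moves in this step.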